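`[cH:7]1[c:2]2c([nH]n1)cc([cH:6][c:8]2-[c:3]1[cH:10]cnc[c:5]1[O:1]C)C(F)(F)F`

Look first at the groups that flank the moving bond, C3-C8, which joins a pyridine ring to the benzene ring of an indazole: `[cH:7]1[c:2]2c([nH]n1)cc([cH:6][c:8]2-[c:3]1[cH:10]cnc[c:5]1[O:1]C)C(F)(F)F`. Next to the axis, C5 bears a methoxy group, C10 bears a hydrogen, C2 belongs to a fused ring and C6 bears a hydrogen. Both energies and geometries were computed with OrbMol v2 (a neural network potential). What does the step do to these neighbours? The step is the passage of two joined aromatic rings through one plane. Going through the plane brings C5 past C6 and C10 past C2.

The forecaster began with the flat form, reasoning that O1 met H6 there at the same moment that H10 met the fused-ring edge near H7. The forecaster judged that the fused ring splayed H7 outward, which made the second contact milder than in a naphthyl system, though still worse than a plain ortho hydrogen. The forecaster also kept the methoxy methyl in the pyridine plane, pointing away from the biaryl bond toward the ring nitrogen, and reasoned that only the small oxygen then faced H6 in a tight but partly electrostatically forgiving contact. Allowing for a stretching bond and bending rings, the forecaster anticipated a moderate barrier, above that of an unsubstituted biaryl but far from locked. The forecaster reached its estimate by adding the cost of a methoxy group passing a hydrogen to the cost of a hydrogen passing a peri-like hydrogen. Weak conjugation and the little flattening offered by electron-poor rings led the forecaster to picture a strongly twisted start, somewhat beyond a simple biaryl.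

Now turn to the calculation, and keep that forecast beside it as you read. How far does the bond turn? The twist about C3-C8 runs from about 50° in the first minimum to 0° in the transition state and to about 50° in the second minimum. The torsion angle C5-C3-C8-C2 measures 180° at the saddle point. On the twist at the start the forecaster named 56°, which is about 6° too wide.

What happens at the contacts? At the transition state, where C5 meets C6, O1···H6 is down to 1.96 Å. Where C10 passes C2, H10···H7 closes to 1.76 Å at the saddle point. Does the framework around the bond respond? In the first minimum C3-C8 is 1.48 Å, at the saddle point 1.50 Å, in the second minimum 1.48 Å. At the transition state the angle C3-C8-C6 comes to 121°; it is 122° in the first minimum and 122° in the second minimum.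

What does the passage cost? The scale is gas-phase electronic energy, from the starting form. The computation yields a 7.3 kcal/mol barrier. The barrier comes from one initial conformer. The forecast of 8.5 kcal/mol for the barrier ended up 1.2 kcal/mol too high. A second flat form, C5 beside C2, was left out. How do the two ends compare? End minus start comes to 0.0 kcal/mol, and the two count as level. The potential imitates ωB97M-V/def2-TZVPD.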